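`C[CH2:7][CH2:1][NH:8][NH2:6]`

Five atoms make up the ring in which the bonds change at the saddle point: H6, N6, N8, C1 and C7. In the reactant `C[CH2:7][CH2:1][NH:8][NH2:6]` they stand in a chain. The terminal nitrogen N6 carries H6 and is joined to N8, N8 is joined to the methylene carbon C1, and C1 is joined to C7, the inner carbon of the ethyl end. The products are `[H]/[N:6]=[NH+:8]\[CH2-:1]` and `C[CH3:7]`. To reach them from the reactant, N6-H6 breaks, C1-C7 breaks and C7-H6 forms, all in the same step. The hydrogen passes from the nitrogen end of the chain to the carbon end, and ethane leaves. What stays is a fragment of three heavy atoms, drawn with a formal positive charge on N8 and a formal negative charge on C1, and with a double bond between N8 and N6 where the reactant has a single one.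

The saddle point and the minima on both sides of it were optimised at B3LYP-D3(BJ)/def2-SVP; every other level enters as a single point on those structures. Two questions are open for this case. How high is the barrier of a step that cleaves a carbon-carbon bond and a bond from nitrogen to hydrogen while one new bond to hydrogen closes? And what does each of the other levels make of the same saddle point?

On conventions, what follows is electronic energy at B3LYP-D3(BJ)/def2-SVP in the gas phase wherever nothing else is named, with each barrier counted from the minimum at the reactant end of the path. For the step itself, with the saddle point and the minima on both sides kept as optimised at B3LYP-D3(BJ)/def2-SVP, the barrier in electronic energy above the minimum at the reactant end of the path in the gas phase comes to 69.2 kcal/mol at B3LYP-D3(BJ)/def2-SVP, 76.2 kcal/mol at M06-2X/def2-TZVP and 76.4 kcal/mol at ωB97M-V/def2-TZVP.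

The reaction energy is a separate matter. At the geometry's own level the two ends of the path give a reaction energy in electronic energy between the minima at the two ends of the path at B3LYP-D3(BJ)/def2-SVP in the gas phase that comes to 26.1 kcal/mol. The next level yields a reaction energy in electronic energy between the minima at the two ends of the path at M06-2X/def2-TZVP//B3LYP-D3(BJ)/def2-SVP in the gas phase that comes to 31.1 kcal/mol. The remaining level returns a reaction energy in electronic energy between the minima at the two ends of the path at ωB97M-V/def2-TZVP//B3LYP-D3(BJ)/def2-SVP in the gas phase that comes to 31.6 kcal/mol.

The shifts against the geometry's own level come in the same order. As computed, going from B3LYP-D3(BJ)/def2-SVP to M06-2X/def2-TZVP//B3LYP-D3(BJ)/def2-SVP, in electronic energy in the gas phase, raises the barrier, counted from the minimum at the reactant end of the path, by 7.0 kcal/mol. Likewise, going from B3LYP-D3(BJ)/def2-SVP to ωB97M-V/def2-TZVP//B3LYP-D3(BJ)/def2-SVP, in electronic energy in the gas phase, raises the barrier, counted from the minimum at the reactant end of the path, by 7.2 kcal/mol.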